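`C[Si](C)(C)C/[CH:1]=[CH:3]\[O:7][CH2:2][C:9]#[CH:6]`

C1-C6 has to be made and O7-C2 has to be broken in this reaction: `C[Si](C)(C)C/[CH:1]=[CH:3]\[O:7][CH2:2][C:9]#[CH:6]>>C[Si](C)(C)C[C@@H:1]([CH:6]=[C:9]=[CH2:2])[CH:3]=[O:7]`.

The step drawn here, read from left to right, is a propargyl Claisen-type [3,3]-sigmatropic rearrangement to an allene.

What is the reactant? It is a propargyl vinyl ether, with O7 joining two carbon chains. On one side O7 holds C3, a vinyl carbon double-bonded to C1. On the other side it holds C2, a methylene carbon attached to the alkyne carbon C9, and C9 is triple-bonded to the terminal carbon C6.

What sits at the reacting atoms? C1 carries one hydrogen and a trimethylsilylmethyl group, and as drawn that group stands cis to O7 across the double bond. C3 and C6 each carry one hydrogen, C2 carries two, and C9 carries none.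

Which other bonds change? Four other bonds change their order in the same step. C3-O7 rises to a double bond, and C2-C9 rises to a double bond. C1-C3 drops to a single bond, and C9-C6 drops from a triple to a double bond.

What shape do the reacting atoms take at the saddle point? They form a ring of six atoms, running through C1, C3, O7, C2, C9 and C6 and closing at C1-C6.

What is new in the product? C3 is now an aldehyde carbon with O7 as its oxygen, and C6, C9 and C2 make up an allene that ends in a methylene at C2. C1 now bears four different groups: its hydrogen, the trimethylsilylmethyl group, the aldehyde carbon C3 and the allene carbon C6. It is drawn as a stereocentre.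

Gas phase, electronic energies, barriers from the reactant at its lowest located minimum; the geometries come from B3LYP-D3(BJ)/def2-SVP. This step's barrier reads 27.3 kcal/mol at B3LYP-D3(BJ)/def2-SVP and 26.2 kcal/mol at B3LYP-D3(BJ)/def2-TZVP, a move by -1.1 kcal/mol. For that change the class's median is -1.1 kcal/mol over 177 steps computed alike; eight of ten lie between -1.8 kcal/mol and +0.1 kcal/mol; this step lies inside that span. The barrier at B3LYP-D3(BJ)/def2-SVP with the class's median added came within 1.2 kcal/mol of the barrier at B3LYP-D3(BJ)/def2-TZVP in eight of ten or more of these steps: allow for as much on a next step of the class. For this step too the sum came within the allowance: 26.2 kcal/mol, 0.0 kcal/mol from its barrier at B3LYP-D3(BJ)/def2-TZVP; with nothing added the two barriers lie 1.1 kcal/mol apart; this step is one of the 177 steps counted.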